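The bonds to deal with in `FC(F)(F)[C:9]1=[C:8](C(F)(F)F)[C@:5]2(c3ccco3)O[C@H:4]1[CH:1]=[CH:3]2>>FC(F)(F)[C:9]#[C:8]C(F)(F)F.c1coc(-[c:5]2o[cH:4][cH:1][cH:3]2)c1` are C5-C8 and C4-C9: these two break, and no new bond forms between atoms that start apart. Look at the reactant the way you look at any bridged bicycle. C5 and C4 are the bridgehead carbons. Three bridges join them: the oxygen, the pair C3 and C1, and the pair C9 and C8. C5 bears a furan ring, C4 bears a hydrogen, and C9 and C8 each bear a trifluoromethyl group. The drawing has two double bonds in the bicycle, C9-C8 and C3-C1, and the all-carbon six-membered ring runs C4, C9, C8, C5, C3, C1.

Cut C5-C8 and C4-C9 and the bridge of C9 and C8 comes away with both its trifluoromethyl groups. That fragment leaves as the alkyne `FC(F)(F)[C:9]#[C:8]C(F)(F)F`, so C9-C8 rises to a triple bond. What remains is the five-membered ring of the oxygen, C5, C3, C1 and C4, and its bonding has to be rewritten: C5-C3 rises to a double bond, C1-C4 rises to a double bond, and C3-C1 drops to a single bond. The two carbon-oxygen bonds at the bridgeheads stay in place. The new ring is a furan, and with the furan ring already on C5 the fragment is the bifuran `c1coc(-c2ccco2)c1`. Three curly arrows write the whole change on the drawing. One molecule goes in and two come out. How high is the barrier on the way?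

Energies are electronic, at B3LYP-D3(BJ)/def2-SVP; the barrier is counted from the minimum at the reactant end of the path; each number in a solvent rests on single points at the gas-phase geometries and is set against the gas phase; 0.5 kcal/mol or less counts as about the same. For this fragmentation the calculation finds a barrier of 27.8 kcal/mol in the gas phase. C9 and C8 carry their trifluoromethyl groups on both sides of the arrow. With the conductor-like model, acetonitrile raises the barrier by 0.3 kcal/mol; toluene raises it by 0.2 kcal/mol: both count as about the same as in the gas phase. With SMD, acetonitrile raises the barrier by 0.6 kcal/mol; toluene raises it by 0.2 kcal/mol: the second counts as about the same as in the gas phase. For each solvent the two continuum models, the conductor-like one and SMD, give barriers within 0.5 kcal/mol of each other. The hydrogen on C4 and the furan ring on C5 stay attached on both sides of the arrow as well. The charges are IAO charges. The labelled atoms are C1, C3, C4, C5, C8 and C9, the carbons of the all-carbon ring of the bicycle as drawn: C5-C8 and C4-C9 break, C5-C3 and C1-C4 rise to double bonds, C3-C1 drops to a single bond and C9-C8 rises to a triple bond. The labelled atoms bear 0.15 e more charge, whatever its sign, at the transition state than at the reactant end of the path. In every 100 steps computed alike whose labelled atoms bear over 0.10 e more charge, signs aside, at the transition state, acetonitrile in the conductor-like model lowers the barrier in 62, raises it in 17 and leaves it about the same in 21: this step belongs to the 21 with about the same barrier; in SMD acetonitrile raises this step's barrier. This step's gas-phase barrier is better taken from ωB97M-V/def2-TZVP, which on the same geometries gives 35.5 kcal/mol.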